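The bonds to make and break can be read off `[CH:2]#[N+:3][CH2-:1].CCOC[C:4]#[CH:8]>>CCOC[C:4]1=[CH:8][CH2:1][N:3]=[CH:2]1`: C2-C4 and C1-C8 are new, and no bond is drawn as broken outright. As drawn, from left to right, this step is a 1,3-dipolar cycloaddition of a nitrile ylide to an alkyne. The ylide `[CH:2]#[N+:3][CH2-:1]` is a chain of three atoms. Its C2 carries one hydrogen and is triple-bonded to N3, which bears the formal plus charge, and C1 is a methylene end with the formal minus charge. The alkyne `[CH:8]#[C:4]COCC` has a terminal C8 with one hydrogen, and its inner carbon C4 carries the ethoxymethyl group. In the product `CCOC[C:4]1=[CH:8][CH2:1][N:3]=[CH:2]1` the formal charges are gone, and C2, N3, C1, C8 and C4 make a five-membered ring in which C2-N3 and C4-C8 are double bonds. The barriers told here are electronic energies, all at B3LYP-D3(BJ)/def2-SVP; a barrier is counted from the separated molecules; a solvent model enters by single points alone, on the geometries optimised in the gas phase. From the gas phase to a conductor-like polarizable continuum model of toluene this step's barrier goes from 6.0 kcal/mol to 7.5 kcal/mol: the change of medium shifts the barrier by +1.5 kcal/mol. Taking the 305 counted steps of the class together, the median of the shifts is +1.0 kcal/mol, and +0.6 kcal/mol to +1.4 kcal/mol is the span of eight in ten; this step is one of the counted; it lies above that span. With a further step of the class in view, to get the barrier in the conductor-like model of toluene, add 1.0 kcal/mol to the one in the gas phase; the margin on that is 0.4 kcal/mol, the farthest that the span runs from its median; the margin speaks of the shift alone and leaves open whether the continuum model is right. With this step's own numbers the rule reads 6.0 kcal/mol plus 1.0 kcal/mol, or 7.0 kcal/mol; the calculation in the conductor-like model of toluene gives 7.5 kcal/mol, a distance of 0.5 kcal/mol, outside the margin; with nothing added the gap would be 1.5 kcal/mol.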